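The chloro member is drawn as `C[C:5]1=[C:8](C(F)(F)F)[C@@:11]2(Cl)[C:4](=O)[O:1][C@@H:9]1[CH:7]=[CH:2]2>>O=[C:4]=[O:1].C[c:5]1[cH:9][cH:7][cH:2][c:11](Cl)[c:8]1C(F)(F)F`, and the trifluoromethyl member as `C[C:5]1=[C:8](C(F)(F)F)[C@@:11]2(C(F)(F)F)[C:4](=O)[O:1][C@@H:9]1[CH:7]=[CH:2]2>>O=[C:4]=[O:1].C[c:5]1[cH:9][cH:7][cH:2][c:11](C(F)(F)F)[c:8]1C(F)(F)F`.

Taken from left to right as drawn, the one reaction is a retro-Diels-Alder loss of carbon dioxide from the bicyclic adduct of a 2-pyrone and an alkyne and so is the other.

One group separates the two: C11 bears a chlorine atom in the chloro member and a trifluoromethyl group in the trifluoromethyl member. Each left-hand side is a single bicyclic molecule with C11 and C9 as its bridgeheads. Three bridges link them: the lactone unit of C4 and O1, the C8-C5 double bond and the C2-C7 double bond. Each right-hand side holds two molecules: carbon dioxide, which contains C4 and O1, and a substituted benzene ring built from C5, C9, C7, C2, C11 and C8.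

Two bonds break, the same in both members: C11-C4 and C9-O1. No new bond joins atoms that are unbonded on the left. O1-C4 rises to a double bond. C11-C2, C11-C8, C7-C9 and C9-C5 are single bonds on the left and gain double-bond character as bonds of the benzene ring. C2-C7 and C8-C5 are double bonds on the left and are bonds of that ring on the right.

On the left-hand side, the changed group sits on C11, one end of the broken C11-C4 bond. On the right-hand side it stands on ring carbon C11, between C2 and C8.

Either member's reaction energy is a difference between the separate, relaxed molecules of the two sides: right-hand side less left-hand side; the four numbers rest on the structures optimised in the gas phase; only the medium changes; the reaction energies stay electronic and at B3LYP-D3(BJ)/def2-SVP; reaction energies are ranked with their signs, the more negative being the lower, and not ranked at 1.0 kcal/mol or less apart.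

The chloro member has a reaction energy of -48.5 kcal/mol in the gas phase, the trifluoromethyl member one of -46.6 kcal/mol: a difference of 1.9 kcal/mol, and the chloro member lies lower.

Taken in a conductor-like polarizable continuum model of toluene, the reaction energy is -46.6 kcal/mol in the chloro member's case and -44.8 kcal/mol in the trifluoromethyl member's; the chloro member's reaction energy is the lower of the two, by 1.8 kcal/mol.

The difference, the trifluoromethyl member's reaction energy less the chloro member's, is what a formal exchange would cost or give: the trifluoromethyl member's reaction forwards together with the chloro member's backwards.

The step from the gas phase to the conductor-like model of toluene changes the reaction energy of the chloro member by +1.9 kcal/mol and that of the trifluoromethyl member by +1.8 kcal/mol; the difference reads +1.9 kcal/mol in the gas phase and +1.8 kcal/mol in the conductor-like model of toluene and so changes by 0.1 kcal/mol.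

For 326 pairs from 245 reactions of the class, by size, reaction energies shift by 1.6 kcal/mol in the median and differences change by 0.1 kcal/mol; eight in ten differences change by no more than 0.3 kcal/mol; a lower member is named in the gas phase in 247 pairs; in the conductor-like model of toluene that member stays lower in 239, gives way in none, and the call is too close in 8; this pair was itself counted.

Given a further pair from this class, take the difference in the conductor-like model of toluene to be its value in the gas phase: within 0.3 kcal/mol of that value eight times out of ten; the lower member stays the lower in 239 of 247 pairs that can be ranked; one reaction energy alone shifts by 1.6 kcal/mol in the median, at least double the 0.1 kcal/mol of a difference; whether the continuum model is right in itself, these counts do not say.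

The rule, applied to this pair, misses by 0.1 kcal/mol, within the 0.3 kcal/mol allowed; the ranking is the same both times: the chloro member lies lower in the gas phase and in the conductor-like model of toluene.

How often such an estimate holds was counted on some computed cases of the class; for further cases it may hold less often.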